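Question: for the step `[CH:8]#[CH:5].c1coc(O[BH:4]Oc2ccco2)c1>>c1coc(O[B:4](Oc2ccco2)[CH:8]=[CH2:5])c1`, how far along its path does the saddle point lie, and where does that place the step among others of its class?

Answer: C8-B4 forms, C5-H4 forms and B4-H4 breaks. These are the three bonds that the drawing makes and breaks: two form and one breaks, and the atoms they join are C8, C5, B4 and H4. The carbon partner is ethyne, `[CH:8]#[CH:5]`, in which C8 and C5 are joined by a triple bond and each carbon carries one hydrogen and no other group. The boron partner is `[BH:4](Oc1ccco1)Oc1ccco1`. Its boron atom, B4, has three neighbours: H4 and two oxygen atoms. Each of these oxygen atoms links B4 to a furan ring of five atoms, four carbons and one oxygen, and it is attached at the ring carbon next to the ring oxygen. The two groups on B4 are identical as drawn, and no atom in either partner bears a formal charge. The product is `C=CB(Oc1ccco1)Oc1ccco1`.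

As drawn, from left to right, this step is a hydroboration of an alkyne by a free monomeric borane, boron and hydrogen adding to one side over four centres.

Reading the product atom by atom gives the account of the step. C8 and C5 are now joined by a double bond. C8 bears B4 and the hydrogen it carried in ethyne. C5 bears the former H4 and the hydrogen it carried in ethyne, which makes it a methylene end. B4 has C8 in the place of H4 and still bears both oxygen atoms, and its two furan rings stand unchanged on both sides of the arrow. At the reacting atoms the substitution is therefore simple. The two carbons carry hydrogen alone, and as drawn the labels are all that tell them apart: C8 is the carbon that takes boron and C5 the carbon that takes H4. The only groups other than hydrogen on any reacting atom are the two furan-bearing oxygen groups on B4, and the ring atoms stand one oxygen away from boron.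

A bond's progress is the share made of its change in Wiberg bond order from end to end of the path; the energies, electronic, in the gas phase, at B3LYP-D3(BJ)/def2-SVP, count from the complex of the two partners.

26.6 kcal/mol up to the saddle point, -48.5 kcal/mol from end to end of the path.

The saddle point has C8-B4 at 1.74 Å (bond order 0.58), C5-H4 at 1.70 Å (bond order 0.17) and B4-H4 at 1.26 Å (bond order 0.69).

On the mean the three forming and breaking bonds have come 34% of their way at the saddle point; the 92 steps of its class computed alike show a median of 28%, eight of ten between 21% and 34%: this step lies at the upper edge of that span, within a point of its end.

Cut in two at their median reaction energy, -48.9 kcal/mol, these steps part so: the more downhill half has its saddle points at a median of 26%, the other half at 29%: 3 points apart, the more downhill half the less far along, but step by step the tie is weak (a correlation of +0.27 between reaction energy and progress; under +0.50): in this class the two halves do not part clearly; this step is of the less downhill half.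

Three classes computed alike, in the order of their median reaction energies, each with that median and with the median of how far the bonds have come at its saddle points: this step's class, 92 steps: -48.9 kcal/mol, 28%; a [3,3]-sigmatropic rearrangement of an allylic cyanate or thiocyanate to an isocyanate or isothiocyanate, 168 steps: -29.7 kcal/mol, 38%; a selenoxide syn elimination, 78 steps: -6.5 kcal/mol, 46%.

In this step's class the bonds have come within 7 points of the class's median in eight of ten or more of the steps: so much to allow for on a next step of the class.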